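`[H]/N=[CH:2]\[O:8]/[CH:5]=N/[H]`

The oxygen O8 bridges two carbons, C2 and C5, and each of these carries one hydrogen and a doubly bound imine nitrogen that bears a hydrogen of its own: the step as drawn is `[H]/N=[CH:2]\[O:8]/[CH:5]=N/[H]>>N=[CH2:2].N=[C:5]=[O:8]`. A carbon-hydrogen bond forms, a carbon-hydrogen bond breaks, a carbon-oxygen bond breaks and a carbon-oxygen single bond becomes a double bond: this pattern the step shares with the other members of its class, steps that start from one molecule, all from two public data sets, all recomputed at one level. The sorting looks at the changing bonds and at which of them share an atom, at nothing beyond in the molecule; the members hold up to 9 non-hydrogen atoms.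

The reactant `[H]/N=[CH:2]\[O:8]/[CH:5]=N/[H]` holds five non-hydrogen atoms in one open chain: nitrogen, carbon, oxygen, carbon, nitrogen. The single bonds C2-O8 and C5-O8 are the two links that join its halves through O8. The hydrogen on C5 is named H5, and the hydrogen on C2 carries no label. Four bonds change in this step. At C2, the bond C2-O8 breaks and the bond C2-H5 forms. At C5, the bond C5-H5 breaks and the bond C5-O8 rises to a double bond. At the saddle point, C2, O8, C5 and H5 form a ring of four atoms. Two molecules result. One is methanimine, `[CH2:2]=N`, in which C2 bears two hydrogens beside its imine nitrogen. The other is isocyanic acid, `N=[C:5]=[O:8]`, in which C5 bears two double bonds, one to its nitrogen and one to O8, and O8 is bound to C5 alone.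

One level throughout, B3LYP-D3(BJ)/def2-SVP, gas phase, geometries and harmonic frequencies included; in this class one molecule passes through the saddle point; each barrier is taken from the minimum at the reactant end of the path. No vibration is ever at rest; what all of them keep at absolute zero is the zero-point energy, and its change enters the barrier. For this step the calculation gives 67.4 kcal/mol in electronic energy and 62.4 kcal/mol with zero-point energy: its correction is -5.0 kcal/mol. Counted over 63 of the class's steps, the correction has a median of -4.3 kcal/mol; the middle four fifths reach from -5.5 kcal/mol to -3.4 kcal/mol; the step told here lies inside that range. With only the electronic barrier of a further step in hand: take off 4.3 kcal/mol, keep 1.2 kcal/mol as margin; at least four of five counted steps lay inside. On this step the rule predicts 63.1 kcal/mol, the calculation finds 62.4 kcal/mol, 0.7 kcal/mol away, inside the margin.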